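Which bonds does the step `[CH:9]#[N+:2][S-:4].C[C:5](C)=[CH:8]c1ccccc1F>>C[C:5]1(C)[CH:9]=[N:2][S:4][C@@H:8]1c1ccccc1F` make and break, and what becomes of each molecule? The step drawn here, read from left to right, is a 1,3-dipolar cycloaddition of a nitrile sulfide to an alkene. Two bonds have to be made: C9-C5 forms and S4-C8 forms. No connection between two atoms is broken outright; what is given up is bond order, in C9-N2, drawn triple on the reactant side and double on the product side, and in C5-C8, which drops to a single bond. The left side holds two separate molecules. One is the nitrile sulfide, a chain of C9, N2 and S4, with a formal positive charge on N2 and a formal negative charge on S4; C9 carries one hydrogen. The other is the alkene, whose double bond joins C5 to C8. C5 carries two methyl groups, and C8 carries one hydrogen and a phenyl ring with a fluorine at the ortho position. The right side holds a single molecule with no formal charges. Its five-membered ring runs C5, C9, N2, S4, C8 and back to C5. With the new bond to C9, C5 is a quaternary carbon. C8 is a stereocentre in the product, drawn with one defined configuration. The class is one in which two molecules become one; the level is B3LYP-D3(BJ)/def2-SVP in the gas phase, for geometries and harmonic frequencies too; both reaction energies are differences between the separate, relaxed molecules of the two sides, product side less reactant side; free energies are for ideal gases at 298.15 K, each species at 1 atm. A correction of +17.2 kcal/mol leads from this step's reaction energy of -44.1 kcal/mol in electronic energy to -26.9 kcal/mol in free energy. By itself the entropy term is +14.2 kcal/mol: of two molecules' translation and rotation only one molecule's is left in the product; beside the entropy term stands +3.0 kcal/mol of zero-point energy and thermal enthalpy. Whatever the class, over 22,021 computed steps in which two molecules become one, the largest with 28 non-hydrogen atoms, the corrections centre on a median of +18.1 kcal/mol, with four in five between +16.1 kcal/mol and +19.7 kcal/mol; for a step whose class is not counted, that gives: electronic reaction energy plus 18.1 kcal/mol, margin 2.0 kcal/mol. That count is mostly of cycloadditions, though, and a whole class of any kind can lie outside its margin, often at about 15 kcal/mol. Within the class, over 792 counted steps, the correction has its median at +17.5 kcal/mol; +16.2 kcal/mol to +18.8 kcal/mol holds four of five; this step lies inside that range. The class's rule gives a further step's reaction energy in free energy as its electronic reaction energy plus 17.5 kcal/mol, give or take 1.3 kcal/mol, that range's farthest reach from its median; the margins told here describe the correction's spread, not the reaction energy's accuracy. On this step the coarser rule gives -26.0 kcal/mol against -26.9 kcal/mol computed: 0.9 kcal/mol apart, inside the coarser rule's margin of 2.0 kcal/mol. Worked with the class's median, -44.1 kcal/mol plus 17.5 kcal/mol comes to -26.6 kcal/mol, 0.3 kcal/mol from the computed -26.9 kcal/mol, inside the class's margin of 1.3 kcal/mol; of the two the class's rule lands nearer. On the same geometries the more reliable ωB97M-V/def2-TZVP gives this step an electronic reaction energy of -51.8 kcal/mol.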